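In `CC(=O)[C:8]#[N+:5][N-:1]C.c1csc([C:4]#[CH:3])c1>>CC(=O)[c:8]1[n:5][n:1](C)[cH:3][c:4]1-c1cccs1` two bonds have to be made: C8-C4 forms between the carbon that carries the acetyl group and the carbon that carries the thiophene ring, and N1-C3 forms between the nitrogen that carries the methyl group and the end carbon of the triple bond, which bears one hydrogen. No bond is drawn as breaking outright; two triple bonds are given up instead. C8-N5 is triple in the acetyl-bearing molecule and C4-C3 is triple in the thiophene-bearing one, and each ends as a bond of the new ring. The acetyl-bearing molecule is an open chain of three atoms, C8, N5 and N1, with a formal positive charge on N5 and a formal negative charge on N1. The other molecule is a thiophene with its triple bond on the ring carbon next to sulfur, and C4 is the atom joined to that ring carbon. The product is a pyrazole, a new five-membered ring with two adjacent nitrogens and no formal charges. In it C8 bears the acetyl group, C4 the thiophene, N1 the methyl group and C3 the hydrogen.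

31 reactions that we have computed ourselves make up a card (the numbers of one class's reactions, counted together) of this reaction's class: each is, as drawn, a 1,3-dipolar cycloaddition of a nitrile imine to an alkyne; all of them pair a nitrile imine with a terminal alkyne; of each the card counts the path that bonds the substituted carbon of the alkyne to the carbon end of the dipole. At ωB97M-V/def2-TZVP//B3LYP-D3(BJ)/def2-SVP in the gas phase, all energies are electronic; a barrier counts from the complex of the two partners. From 9.3 kcal/mol to 14.0 kcal/mol run the middle eight tenths of the card's barriers; the median of all is 12.0 kcal/mol. On its own members, one left out at a time, the card's estimate errs by 1.7 kcal/mol on the mean and stays within two kcal/mol for 65% of them. Estimated from the other members alone, this reaction's barrier is 11.9 kcal/mol. Computed, this reaction's barrier comes to 16.0 kcal/mol. That lies over the upper end of the span of the card's middle eight tenths. Estimate and calculation lie 4.1 kcal/mol apart, the estimate too low; on the mean the card errs by 1.7 kcal/mol, so this miss is the larger. At the saddle point, for C8-C4 the card's middle eight tenths run from 2.32 Å to 2.47 Å, the card's estimate is 2.38 Å, the calculated length 2.32 Å; for N1-C3 the card's middle eight tenths run from 2.27 Å to 2.48 Å, the card's estimate is 2.39 Å, the calculated length 2.35 Å.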